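Student: When methane adds across this small chain, where on the path does the top lie, and what do the three reacting bonds look like on the way?

Tutor: Let us begin at the reactant end, where every bond still stands as drawn. One partner is methane, `[CH4:8]`, and the hydrogen that matters is H8 on C8. The other partner is `N/[C:9]([C-:6]=[NH2+:2])=[N:3]\O`. Read its chain slowly. C6 carries a formal negative charge and is drawn with a double bond to N2, which carries the formal positive charge. C6 is also joined to C9, and C9 bears an amino group and is drawn with a double bond to N3, whose other neighbour is a hydroxyl oxygen.

Now look at the product, `N/[C:9](=[C:6](\[NH2:2])[CH3:8])[NH:3]O`. The methyl carbon sits on C6, and the former H8 sits on N3. Three things follow from the drawings. C8-H8 breaks. C8-C6 forms. N3-H8 forms. The chain between the two receiving atoms is redrawn as well. C6-N2 drops to a single bond, C9-C6 rises to a double bond, and N3-C9 drops to a single bond. Both formal charges are gone in the product.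

Trace the atoms that pass the changes along: C8, H8, N3, C9, C6 and back to C8. Five of the six named atoms form a ring at the transition state, and N2 stays outside it, so C6-N2 is the changing bond that lies outside the ring.

That leaves your questions open, and I add one. How high is the top? Where on the path does it come? Do the bonds change in one go or in separate phases?

Two conventions are needed for the walk. For everything about bonding, charges are IAO charges and bond orders are Wiberg bond orders in the IAO basis. For the energies, what follows is electronic energy at B3LYP-D3(BJ)/def2-SVP in the gas phase wherever nothing else is named, with each barrier counted from the complex of the two partners.

Look at the reactant end of the stretch and keep your eyes on the two gaps, methyl carbon to C6 and H8 to N3, and on the methane bond itself: at 2% of the stretch of the path in which the bonds change the electronic energy at B3LYP-D3(BJ)/def2-SVP in the gas phase is 21.6 kcal/mol above the complex of the two partners, with C8-C6 at 2.72 Å (bond order 0.03), N3-H8 at 1.87 Å (0.06), C8-H8 at 1.09 Å (0.89).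

Next, the top. The climb comes out as a barrier of 51.9 kcal/mol in electronic energy above the complex of the two partners at B3LYP-D3(BJ)/def2-SVP in the gas phase. Beside it stands a barrier of 57.4 kcal/mol in electronic energy above the complex of the two partners at ωB97M-V/def2-TZVP//B3LYP-D3(BJ)/def2-SVP in the gas phase.

Where does this top lie? In the calculation, the transition state comes at 58% of the stretch of the path in which the bonds change, and judged by how far the bond changes have come, the transition state is central.

And the phases? Here along the path the bonds change in one stage. For each of the three reacting bonds there is a mark of its own on the path. For the methane bond, C8-H8 reaches half of its change at 56% of the stretch of the path in which the bonds change. For the two new bonds, N3-H8 reaches half of its change at 58% of that stretch, and C8-C6 reaches half of its change at 62% of that stretch.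

Finally go to the product end and look at the same three distances once again, now with H8 on its new neighbour and the methyl carbon beside C6: at 97% of the stretch of the path in which the bonds change the electronic energy at B3LYP-D3(BJ)/def2-SVP in the gas phase is 9.5 kcal/mol above the complex of the two partners, with C8-C6 at 1.78 Å (bond order 0.91), N3-H8 at 1.00 Å (0.87), C8-H8 at 2.06 Å (0.02).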